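`CC(C)C/[C:7]([CH3:3])=[CH:5]/[CH:8]=[O:1]>>CC(C)C[C:7](=[CH2:3])/[CH:5]=[CH:8]\[OH:1]`

`O=[N+]([O-])c1ccc(/[C:7]([CH3:3])=[CH:5]/[CH:8]=[O:1])cc1>>O=[N+]([O-])c1ccc([C:7](=[CH2:3])/[CH:5]=[CH:8]\[OH:1])cc1`

The pair shown is made of two reactions of a single class: each time, from left to right as drawn, a [1,5] sigmatropic shift of hydrogen from a methyl group, cis to the carbonyl group, to the oxygen of an enone or enal, giving a dienol.

Same in both: the five-atom chain O1, C8, C5, C7, C3, and the hydrogen H3. The left-hand side of the isobutyl member and of the 4-nitrophenyl member alike is an enal: O1 is the carbonyl oxygen on C8, and H3 sits on C3, the methyl carbon attached to C7. The right-hand side of each is a dienol, with a hydroxyl group on C8 and C3 as a terminal methylene on C7. New on the right: the H3-O1 bond forms. Gone from the left: the H3-C3 bond breaks. Among the heavy atoms, C3-C7 rises to a double bond, C7-C5 drops to a single bond, C5-C8 rises to a double bond and C8-O1 drops to a single bond. The one changed group is the substituent on C7. In the isobutyl member it is an isobutyl group, attached through its methylene carbon; in the 4-nitrophenyl member it is a 4-nitrophenyl group, attached through a ring carbon, with the nitro group at the opposite ring position. On both sides of each reaction, that attachment point is bonded directly to C7, an atom whose bonds change; the rest of the group lies further off.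

Gas phase and electronic energy are common to the four reaction energies; lower means further towards the negative; at 1.0 kcal/mol or less apart, two reaction energies are too close to call; the structures of reactants and products were optimised once, at B3LYP-D3(BJ)/def2-SVP, and both levels use them; right-hand side less left-hand side, taken between the reactant and the product, each at its lowest located minimum: that is either member's reaction energy.

Taken at B3LYP-D3(BJ)/def2-SVP, the reaction energy is 12.0 kcal/mol in the isobutyl member's case and 8.8 kcal/mol in the 4-nitrophenyl member's; the two differ by 3.2 kcal/mol, with the 4-nitrophenyl member the lower.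

The isobutyl member's reaction energy at ωB97M-V/def2-TZVP amounts to 10.5 kcal/mol, the 4-nitrophenyl member's to 7.4 kcal/mol; the two differ by 3.1 kcal/mol, with the 4-nitrophenyl member the lower.

The 4-nitrophenyl member's reaction energy less the isobutyl member's equals the energy of an exchange on paper, in which the 4-nitrophenyl member's reaction runs forwards and the isobutyl member's backwards.

The step from B3LYP-D3(BJ)/def2-SVP to ωB97M-V/def2-TZVP changes the reaction energy of the isobutyl member by -1.5 kcal/mol and that of the 4-nitrophenyl member by -1.4 kcal/mol; the difference between the two changes by 0.1 kcal/mol, from -3.2 kcal/mol to -3.1 kcal/mol.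

From 120 reactions of this class 148 pairs were formed and counted: by size, reaction energies shift by 0.8 kcal/mol in the median and differences change by 0.6 kcal/mol; eight in ten differences change by no more than 1.2 kcal/mol; 89 pairs can be ranked at B3LYP-D3(BJ)/def2-SVP, and at ωB97M-V/def2-TZVP the ranking is unchanged in 65, reversed in 1 and lost, as too close, in 23; this pair is one of the pairs counted for the class.

If a further pair from the class is to be judged, the difference at B3LYP-D3(BJ)/def2-SVP is kept as the estimate at ωB97M-V/def2-TZVP, with 1.2 kcal/mol either way covering eight cases out of ten; in 65 of the 89 ranked pairs the lower member stays the same; single reaction energies are shifted more, but less than twice as much: 0.8 kcal/mol against 0.6 kcal/mol in the median; the 1.2 kcal/mol reflects how the differences scatter, not how accurate either level is.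

The rule, applied to this pair, misses by 0.1 kcal/mol, within the 1.2 kcal/mol allowed; the ranking is the same both times: the 4-nitrophenyl member lies lower at B3LYP-D3(BJ)/def2-SVP and at ωB97M-V/def2-TZVP.

How often such an estimate holds was counted on some computed cases of the class; for further cases it may hold less often.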